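Start with what sits on the two alkyne carbons of `CC(=O)c1ccc([C:4]#[CH:1])cc1`. C4 carries the aryl ring, with an acetyl group straight across that six-membered ring, and C1 carries a single hydrogen. The partner, `[N-:5]=[N+:6]=[O:2]`, is a chain of three atoms with N6 in the middle, N5 at one end and O2 at the other. As drawn, N5 has a formal negative charge and N6 a formal positive charge.

Each end of the chain must bond to one alkyne carbon, so two orientations are possible, and each closes a five-membered ring. On the path named substituted carbon at nitrogen, `[N-:5]=[N+:6]=[O:2].CC(=O)c1ccc([C:4]#[CH:1])cc1>>CC(=O)c1ccc(-[c:4]2[n:5][n:6][o:2][cH:1]2)cc1`, N5-C4 forms and O2-C1 forms. On the path named substituted carbon at oxygen, `[N-:5]=[N+:6]=[O:2].CC(=O)c1ccc([C:4]#[CH:1])cc1>>CC(=O)c1ccc(-[c:4]2[o:2][n:6][n:5][cH:1]2)cc1`, O2-C4 forms and N5-C1 forms. In both products O2 stays bonded to N6, N6 stays bonded to N5 and C1 stays bonded to C4. The aryl ring stays on C4 and the hydrogen stays on C1.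

The forecaster reasoned that N5 would be the end of the chain that takes up electrons and that O2 would be the end that gives them. It mistakenly thought that the acetyl group would pull electron density away from C4, whereas by conjugation that group pulls mainly from the far alkyne carbon, C1; it also thought that the highest occupied orbital of the alkyne would gather on C1. On the forecaster's premises, the better match should put N5 onto C1 and O2 onto C4. The forecaster argued that the oxygen end would also be the smaller one to bring up to the aryl-bearing carbon. The forecaster expected that the substituted carbon at oxygen path would have the lower barrier.

From here on the numbers come from the calculation, and what follows is electronic energy at ωB97M-V/def2-TZVP on geometries from B3LYP-D3(BJ)/def2-SVP in the gas phase, with each barrier counted from the separated molecules, wherever nothing else is named. The blind forecast that the substituted carbon at oxygen path would have the lower barrier does not hold: the barrier in electronic energy above the separated molecules at ωB97M-V/def2-TZVP//B3LYP-D3(BJ)/def2-SVP in the gas phase on the substituted carbon at oxygen path, 29.1 kcal/mol, and that on the substituted carbon at nitrogen path, 29.9 kcal/mol, are about the same. Put as one gap, the barrier in electronic energy above the separated molecules at ωB97M-V/def2-TZVP//B3LYP-D3(BJ)/def2-SVP in the gas phase of the substituted carbon at nitrogen path and that of the substituted carbon at oxygen path lie 0.8 kcal/mol apart, which counts as about the same. The substituted carbon at oxygen path and the substituted carbon at nitrogen path lie too close to name a winner. For the two product rings, the reaction energy in electronic energy between the separate, relaxed molecules of the two sides at ωB97M-V/def2-TZVP//B3LYP-D3(BJ)/def2-SVP in the gas phase on the substituted carbon at oxygen path, -46.0 kcal/mol, and that on the substituted carbon at nitrogen path, -45.1 kcal/mol, are about the same.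

On each path the reacting atoms form a ring of five atoms at the transition state, and the next question is how those two rings are built. Here charges are IAO charges and bond orders are Wiberg bond orders in the IAO basis, at B3LYP-D3(BJ)/def2-SVP. The transition state is early in both paths. The two paths are about the same in the mean share of their change in bond order that the two forming bonds have made and the charge on N5, all at the transition state.

Where the paths part is the balance between the two forming bonds. The synchronicity at the transition state of the substituted carbon at nitrogen path, 0.92, is larger than that at the transition state of the substituted carbon at oxygen path, 0.80. Looking at the bonds themselves, N5-C4 and O2-C1 are about equally far along at the transition state of the substituted carbon at nitrogen path.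

The oxygen end of the chain is the next place to look. The charge on O2 at the transition state of the substituted carbon at oxygen path, -0.29 e, is more negative than that at the transition state of the substituted carbon at nitrogen path, -0.26 e. At the alkyne carbons the charges come to 0.02 e on C4 at the transition state of the substituted carbon at oxygen path and -0.19 e on C1. The other pair is -0.03 e on C4 at the transition state of the substituted carbon at nitrogen path and -0.15 e on C1.

For a second pair of barriers, the barrier in electronic energy above the separated molecules at B3LYP-D3(BJ)/def2-SVP in the gas phase on the substituted carbon at nitrogen path, 24.6 kcal/mol, is higher than that on the substituted carbon at oxygen path, 23.3 kcal/mol.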